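In `C/[CH:1]=[C:8](/C)N.C[C:4](=O)[NH2:3]>>C[C:4](=O)[C:8](C)(N)[CH:1](C)[NH2:3]`, C8 of the enamine carries a methyl group and an amino group, C1 carries a methyl group and one hydrogen, and C4 of the amide carries a methyl group and the carbonyl oxygen. The class of this step gathers steps that start from two molecules, drawn from a public data set and recomputed alike, in each of which, as here, a carbon-carbon bond forms, a carbon-nitrogen bond forms, a carbon-nitrogen bond breaks and a carbon-carbon double bond becomes a single bond. For the class it counts which bonds change and which of them share an atom, nothing else in the molecules; no member has more than 10 non-hydrogen atoms. The enamine is a chain of four carbons with the double bond C1-C8 at its centre. The other molecule is acetamide, whose nitrogen N3 bears two hydrogens and is bonded to the carbonyl carbon C4. The bond C4-N3 breaks. The new bonds are C4-C8 and N3-C1, and C8-C1 drops to a single bond. At the saddle point C1, C8, C4 and N3 form a ring of four atoms. The product `C[C:4](=O)[C:8](C)(N)[CH:1](C)[NH2:3]` is a ketone: C4, parted from N3, is now a ketone carbon between its methyl group and C8. C8 now bears the acetyl group, its methyl group, its amino group and C1, and C1 bears N3 as a second amino group, beside its methyl group and one hydrogen. The geometries come from B3LYP-D3(BJ)/def2-SVP; the barriers, electronic energies in the gas phase, count from the separated molecules. This step's barrier is 62.2 kcal/mol at B3LYP/def2-SVP and 54.0 kcal/mol at B3LYP-D3(BJ)/def2-SVP: it moves by -8.2 kcal/mol. Eight of ten of the 217 steps of its class computed alike show a move between -9.3 kcal/mol and -5.9 kcal/mol, with a median of -7.1 kcal/mol: this step lies inside that span. For a next step of this class computed alike: add the class's median to the barrier at B3LYP/def2-SVP and allow for 2.2 kcal/mol: in eight of ten or more of these steps the sum lay that near the barrier at B3LYP-D3(BJ)/def2-SVP. 8.2 kcal/mol is this step's miss with nothing added, 1.1 kcal/mol its miss with the median added (62.2 kcal/mol gives 55.1 kcal/mol, against 54.0 kcal/mol at B3LYP-D3(BJ)/def2-SVP); the second is within the allowance. This step is itself among the 217 steps counted.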